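`CC(C)(C)[N+:7]([B-:3](F)(F)[CH2:8][CH:1]=[CH2:6])=[CH2:9]>>CC(C)(C)[N:7]([B:3](F)F)[CH2:9][CH2:6][CH:1]=[CH2:8]`

`F[B-:3](F)([CH2:8][CH:1]=[CH2:6])[N+:7](C1OCCO1)=[CH2:9]>>F[B:3](F)[N:7](C1OCCO1)[CH2:9][CH2:6][CH:1]=[CH2:8]`

Taken from left to right as drawn, each of the two reactions is a transfer of the allyl group from boron to the imine carbon within the adduct of an allylborane with an imine, over a ring of six, giving an aminoborane.

The tert-butyl member and the 1,3-dioxolan-2-yl member share one reacting core. On the left-hand side of each, B3 carries two fluorines and an allyl chain: C8 sits on boron, C1 comes next, and a double bond joins C1 to the end carbon C6. B3 is bonded to N7, and N7 has a double bond to the methylene carbon C9. The formal charges are minus on B3 and plus on N7. The right-hand side of each is a neutral aminoborane with neither charge. Between the two sides, C6-C9 is a new bond and C8-B3 is lost. C1-C8 rises to a double bond, C6-C1 drops to a single bond, and N7-C9 drops to a single bond. The right-hand side has a chain running from N7 through C9, C6 and C1 to C8. The one group that changes stands on N7. In the tert-butyl member it is a tert-butyl group, bonded through its central carbon. In the 1,3-dioxolan-2-yl member it is a five-membered ring with two oxygens, bonded through the carbon between them. On both sides of each reaction this group sits directly on N7, an atom whose bonds change, with B3 and C9 as the neighbours of N7.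

The four reaction energies are computed at B3LYP-D3(BJ)/def2-SVP for the gas phase; which member has the lower, that is the more negative, reaction energy is said only for differences above 1.0 kcal/mol; reactants and products keep the structures optimised at B3LYP-D3(BJ)/def2-SVP, where their harmonic frequencies are computed as well; both reaction energies are defined alike: the difference between the reactant and the product, each at its lowest located minimum, with the left-hand side subtracted; the conditions behind a free energy are an ideal gas at 1 atm for each molecule, and 298.15 K.

The tert-butyl member has a reaction energy of -21.7 kcal/mol in electronic energy, the 1,3-dioxolan-2-yl member one of -29.6 kcal/mol; the two differ by 7.9 kcal/mol, with the 1,3-dioxolan-2-yl member the lower.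

In free energy, -20.6 kcal/mol is computed as the reaction energy of the tert-butyl member, -26.7 kcal/mol as that of the 1,3-dioxolan-2-yl member, so that the 1,3-dioxolan-2-yl member lies 6.1 kcal/mol lower.

Subtracting the tert-butyl member's reaction energy from the 1,3-dioxolan-2-yl member's gives the energy of a formal exchange: the 1,3-dioxolan-2-yl member's reaction forwards, the tert-butyl member's backwards.

The tert-butyl member's reaction energy shifts by +1.1 kcal/mol between electronic energy and free energy; the 1,3-dioxolan-2-yl member's shifts by +2.9 kcal/mol; the difference was -7.9 kcal/mol and becomes -6.1 kcal/mol: a change of 1.8 kcal/mol.

For this class the count runs over 182 pairs, which draw on 134 reactions: the median shift of a reaction energy is 1.7 kcal/mol in size, the median change of a difference 0.5 kcal/mol; eight in ten differences change by 0.9 kcal/mol or less; a lower member can be named in electronic energy in 102 pairs: in free energy the same member is lower in 87, the other in none, and the call is too close in 15; this pair is one of the pairs counted for the class.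

If a pair is a new one of this class, no correction is applied: the difference in electronic energy is taken over in free energy, and eight times out of ten that misses by 0.9 kcal/mol or less; in 87 of the 102 ranked pairs the lower member stays the same; one reaction energy alone shifts by 1.7 kcal/mol in the median, at least double the 0.5 kcal/mol of a difference; the accuracy of the harmonic treatment is not what these counts test.

The rule, applied to this pair, misses by 1.8 kcal/mol, outside the 0.9 kcal/mol allowed; in electronic energy as in free energy, the lower reaction energy belongs to the 1,3-dioxolan-2-yl member.

How often such an estimate holds was counted on some computed cases of the class; for further cases it may hold less often.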